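`CC(C)O/[CH:3]=[CH:2]\[CH2:5][O:7][C:9]#[N:8]>>CC(C)O[C@@H:3]([CH:2]=[CH2:5])[N:8]=[C:9]=[O:7]`

`C[Si](C)(C)/[CH:3]=[CH:2]\[CH2:5][O:7][C:9]#[N:8]>>C[Si](C)(C)[C@@H:3]([CH:2]=[CH2:5])[N:8]=[C:9]=[O:7]`

Read from left to right, both reactions drawn here are of one class: each is a [3,3]-sigmatropic rearrangement of an allylic cyanate or thiocyanate to an isocyanate or isothiocyanate.

One change between the two drawings: C3 bears an isopropoxy group in the isopropoxy member and a trimethylsilyl group in the trimethylsilyl member, joined through oxygen in the one and through silicon in the other. The rest of both drawings is the same. Each reactant is a three-carbon allylic chain: C3 double-bonded to C2, C2 single-bonded to the methylene carbon C5, and C5 carrying the cyanate group, with O7 on C5, C9 on O7, and N8 triple-bonded to C9. In both reactions the new bond is N8-C3 and the bond that breaks is O7-C5. The atoms C3, C2, C5, O7, C9 and N8 make up the ring of six reacting atoms at the transition state. Along the chain, C2-C3 drops to a single bond and C5-C2 rises to a double bond. In the cyanate group, C9-O7 rises to a double bond, and N8-C9 is triple in the reactant and double in the product. The changed group sits directly on a reacting atom: C3, one end of the new bond. The products are isocyanates, in which C3 carries the changed group, a hydrogen, N8 and a vinyl group made of C2 and C5.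

Two barriers that lie 1.0 kcal/mol or less apart count as too close to call; each structure is the one optimised at B3LYP-D3(BJ)/def2-SVP, whatever the level of its energy; either member's barrier starts from the reactant at its lowest located minimum; all barriers here are electronic energies in the gas phase.

At B3LYP-D3(BJ)/def2-SVP the calculation gives 9.3 kcal/mol for the isopropoxy member and 14.3 kcal/mol for the trimethylsilyl member; between the two lies a gap of 5.0 kcal/mol, the isopropoxy member being the lower.

At B3LYP-D3(BJ)/def2-TZVP one finds a barrier of 6.8 kcal/mol for the isopropoxy member and of 12.1 kcal/mol for the trimethylsilyl member; the isopropoxy member's is the lower by 5.3 kcal/mol.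

Set against B3LYP-D3(BJ)/def2-SVP, B3LYP-D3(BJ)/def2-TZVP moves the isopropoxy member's barrier by -2.5 kcal/mol and the trimethylsilyl member's by -2.2 kcal/mol; the trimethylsilyl member's barrier less the isopropoxy member's makes a gap of +5.0 kcal/mol before the change and of +5.3 kcal/mol after, a move of 0.3 kcal/mol.

Taking the counted pairs of the class together, 206 pairs of 148 reactions, by size, the median move is 2.0 kcal/mol for a barrier and 0.4 kcal/mol for a gap, and eight gaps of ten move by 0.7 kcal/mol or less; 141 of the pairs have a gap that is called at B3LYP-D3(BJ)/def2-SVP: at B3LYP-D3(BJ)/def2-TZVP the order is kept in 134 of these, turned round in none and too close to call in 7; the count holds this pair too.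

Turning to a further pair of the class, the gap at B3LYP-D3(BJ)/def2-TZVP is usually found within 0.7 kcal/mol of the gap at B3LYP-D3(BJ)/def2-SVP; a single barrier is another matter: its median move, 2.0 kcal/mol, is at least twice the gap's, 0.4 kcal/mol; these numbers are on the change of level alone, not on how true either level is.

This pair's gap moves by 0.3 kcal/mol, within the 0.7 kcal/mol that eight of ten keep; and the order stands: the lower barrier is the isopropoxy member's at B3LYP-D3(BJ)/def2-SVP and at B3LYP-D3(BJ)/def2-TZVP.

How often such an estimate holds was counted on some computed cases of the class; for further cases it may hold less often.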